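I start with what sits on the reacting atoms. The first molecule is `Fc1ccccc1[C:8]#[N+:3][S-:6]`. C8 carries a phenyl ring, with a fluorine on the ring position next to the point of attachment. C8 is joined to N3, and N3 is joined to S6. As drawn, N3 bears the plus charge and S6 the minus charge. S6 has no substituent. The second molecule is `[CH:7]#[C:4]C(C)(C)C`. Its triple bond runs from C4 to C7. C4 carries the tert-butyl group. C7 carries a hydrogen.

Two ends meet two ends, and I see a fork. On the path named substituted carbon at sulfur, C8-C7 forms and S6-C4 forms, giving `CC(C)(C)[c:4]1[cH:7][c:8](-c2ccccc2F)[n:3][s:6]1`. On the path named substituted carbon at carbon, C8-C4 forms and S6-C7 forms, giving `CC(C)(C)c1csnc1-c1ccccc1F`. Two bonds form on each path. Each product is drawn with a five-membered ring. The tert-butyl carbon sits next to sulfur in the first product and next to the aryl-bearing carbon in the second.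

From these structures one would expect the two large groups to decide the matter. The forecaster reasoned that C4 meeting C8 would bring the tert-butyl group and the aryl ring into proximity and would raise that barrier. The forecaster argued that the tert-butyl group at sulfur would stand beside a long forming bond to a sulfur with no substituent. The forecaster expected that the path with the substituted carbon at sulfur would have the lower barrier, and it guessed a size for the gap.

Unless something else is named, an energy here is an electronic energy at ωB97M-V/def2-TZVP on geometries from B3LYP-D3(BJ)/def2-SVP in the gas phase, and a barrier is counted from the separated molecules. The blind forecast that the substituted carbon at sulfur path would have the lower barrier holds: the barrier in electronic energy above the separated molecules at ωB97M-V/def2-TZVP//B3LYP-D3(BJ)/def2-SVP in the gas phase on the substituted carbon at carbon path, 15.6 kcal/mol, is higher than that on the substituted carbon at sulfur path, 11.2 kcal/mol. The blind forecast of 3.0 kcal/mol for the gap by which the substituted carbon at sulfur path would lie below the other, both barriers taken in electronic energy above the separated molecules at ωB97M-V/def2-TZVP//B3LYP-D3(BJ)/def2-SVP in the gas phase, came out 1.4 kcal/mol too small, which counts as a hit.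

Now I follow each path to its transition state. Charges are IAO charges and bond orders are Wiberg bond orders in the IAO basis, at B3LYP-D3(BJ)/def2-SVP. The transition state is early in both paths. I take the path with the substituted carbon at sulfur and look at its two new bonds. C8-C7 stands at 20% of its change in bond order at the transition state of the substituted carbon at sulfur path, and S6-C4 stands at 16% of its change in bond order. I ask the same of the path with the substituted carbon at carbon. C8-C4 stands at 18% of its change in bond order at the transition state of the substituted carbon at carbon path, and S6-C7 stands at 22% of its change in bond order. S6-C7 and C8-C4 are about equally far along at the transition state of the substituted carbon at carbon path.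

I set the two paths side by side. The substituted carbon at sulfur path is favoured over the substituted carbon at carbon path, of the paths computed, and the barrier in electronic energy above the separated molecules at ωB97M-V/def2-TZVP//B3LYP-D3(BJ)/def2-SVP in the gas phase of the substituted carbon at sulfur path lies 4.4 kcal/mol below that of the substituted carbon at carbon path. I want a second pair of barriers beside this one. The barrier in electronic energy above the separated molecules at B3LYP-D3(BJ)/def2-SVP in the gas phase on the substituted carbon at carbon path, 11.7 kcal/mol, is higher than that on the substituted carbon at sulfur path, 6.7 kcal/mol. Now the products. The reaction energy in electronic energy between the separate, relaxed molecules of the two sides at ωB97M-V/def2-TZVP//B3LYP-D3(BJ)/def2-SVP in the gas phase on the substituted carbon at sulfur path, -87.4 kcal/mol, is lower than that on the substituted carbon at carbon path, -82.9 kcal/mol.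

I turn to the charges at the two transition states, beginning with C8. The charge on C8 at the transition state of the substituted carbon at sulfur path, 0.12 e, is more positive than that at the transition state of the substituted carbon at carbon path, 0.09 e. The two alkyne carbons come next. The path with the substituted carbon at sulfur shows a charge of -0.27 e on C7 at the transition state of the substituted carbon at sulfur path and a charge of -0.01 e on C4. The path with the substituted carbon at carbon shows a charge of -0.23 e on C7 at the transition state of the substituted carbon at carbon path and a charge of -0.09 e on C4. I finish the atoms with S6. The charge on S6 at the transition state of the substituted carbon at carbon path, 0.08 e, is more positive than that at the transition state of the substituted carbon at sulfur path, 0.01 e. Does the charge on S6 at the transition state go with the barrier in this pair?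

In this pair the lower barrier in electronic energy above the separated molecules at ωB97M-V/def2-TZVP//B3LYP-D3(BJ)/def2-SVP in the gas phase goes with the less positive charge on S6 at the transition state.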